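The forecaster's first thought on seeing `[H]/N=[C:2](/[C:6]#[C:8][NH2:5])[CH:4]=C` next to `C=[CH:4][C:6]([C-:8]=[NH2+:5])=[C:2]=N` would be a shift of the vinyl group from one carbon to its neighbour. Reading the drawings myself: C4 is the inner carbon of the vinyl group and sits on the imine carbon C2. C2 also carries C6, one end of the triple bond, and the other end, C8, carries the amino nitrogen N5. In the product the vinyl group stands on C6. So C2-C4 breaks and C4-C6 forms. As drawn, C6-C8 drops from a triple to a single bond, C2-C6 rises to a double bond, and C2 ends up doubly bonded on both sides. N5-C8 gains double-bond character, and C8 is written with the negative formal charge and N5 with the positive one.

Now the reasoning toward the guesses. The forecaster pictured the vinyl group sliding across through a bridged arrangement of C2, C4 and C6. It reasoned that moving a carbon substituent onto an alkyne carbon, leaving a carbene-like end at C8, should be costly in itself. The forecaster thought the vinyl group would bridge more easily than an alkyl group, since its pi system could reach both ends of the bridge. The forecaster also assumed that the amino group would feed density toward C8 and take something off the climb. Still, the product was thought to be a high-energy species, so the barrier was expected to be large. The forecaster inferred that the saddle point should look like the product, since the product was expected to lie above the reactant. For the geometry it pictured both partial bonds stretched to a similar length, and the forming one was expected to be slightly the shorter of the two.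

On to the calculation, geometry to begin with. The saddle point is a true one, with a single imaginary frequency of 652i cm-1. Three of the five labelled atoms, C2, C4 and C6, make up the ring there, while C8 and N5 stand outside it. I start with the new bond. The optimised structure has C4-C6 at 1.76 Å at the transition state, on the way to C4-C6 at 1.47 Å at the product end of the path. For this distance, the blind forecast of 1.90 Å for C4-C6 at the transition state was 0.14 Å too long, which counts as a hit. Then the old bond. It starts with C2-C4 at 1.50 Å at the reactant end of the path, and the saddle point shows C2-C4 at 1.77 Å at the transition state. The forecast of 2.00 Å for C2-C4 was 0.23 Å too long.

How far have the two bonds come? A note on definitions for later: the bond orders are of Wiberg's kind, in the IAO basis and the charges are IAO charges, at B3LYP-D3(BJ)/def2-SVP. At the saddle point I find a bond order of 0.55 for C4-C6 at the transition state and a bond order of 0.50 for C2-C4. In terms of progress, the two forming and breaking bonds have made 51% of their change in bond order on average. As for the sequence, along the path C4-C6 and C2-C4 change together, and along the path the bonds change in one stage. The motion itself is shared out as well: of the stretching of the two forming and breaking bonds in the imaginary mode, C2-C4 makes up 55%. On where the saddle point sits along the way: the blind forecast that the transition state would be late does not hold: the transition state is central.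

The bonds outside the bridge deserve a line too. The chain from N5 to C2 has a bond order of 1.47 for N5-C8 at the transition state, a bond order of 1.51 for C6-C8 and a bond order of 1.41 for C2-C6. Charges on the bridge atoms, reactant beside saddle point: C2 with a charge of 0.15 e at the reactant end of the path and C2 with a charge of 0.22 e at the transition state. For the migrating carbon there is C4 with a charge of -0.15 e at the reactant end of the path and C4 with a charge of -0.09 e at the transition state.

Last, the energies. Convention, said once so I do not mix things up when I reread this: barriers are counted from the minimum at the reactant end of the path; unless something else is named they are given in electronic energy, in the gas phase, at ωB97M-V/def2-TZVP//B3LYP-D3(BJ)/def2-SVP. Between the two ends, the step has a reaction energy in electronic energy between the minima at the two ends of the path at ωB97M-V/def2-TZVP//B3LYP-D3(BJ)/def2-SVP in the gas phase that comes to 15.0 kcal/mol. The climb to the bridged structure comes out as a barrier of 64.4 kcal/mol in electronic energy above the minimum at the reactant end of the path at ωB97M-V/def2-TZVP//B3LYP-D3(BJ)/def2-SVP in the gas phase. Set against that number, the blind forecast of 45.0 kcal/mol for the barrier in electronic energy above the minimum at the reactant end of the path at ωB97M-V/def2-TZVP//B3LYP-D3(BJ)/def2-SVP in the gas phase was 19.4 kcal/mol too low.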